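Which bonds change in `CC(C)/[CH:5]=[S+:9]/[O-:4].C/[CH:8]=[CH:6]\C=O>>CC(C)[C@@H:5]1[S:9][O:4][C@@H:6](C=O)[C@H:8]1C`, and what sits at the atoms that react?

In `CC(C)/[CH:5]=[S+:9]/[O-:4]`, C5 carries an isopropyl group and one hydrogen and is double-bonded to S9; S9 bears the formal positive charge and is joined to O4, which bears the formal negative charge. In `C/[CH:8]=[CH:6]\C=O`, the double bond C8-C6 carries a methyl group on C8 and a formyl group on C6, and the two groups are drawn cis to each other. The step drawn here, read from left to right, is a 1,3-dipolar cycloaddition of a sulfine (a thiocarbonyl oxide) to an alkene. This sulfine has two forms, and this step starts from the one with the larger group on carbon across from the oxygen; its barrier and reaction energy count from that form alone.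

The new bond C5-C8 forms between the sulfine carbon and the alkene carbon with the methyl group. The new bond O4-C6 forms between the sulfine oxygen and the alkene carbon with the formyl group. C5-S9 drops to a single bond, and C8-C6 drops to a single bond. The product `CC(C)[C@@H:5]1[S:9][O:4][C@@H:6](C=O)[C@H:8]1C` has no formal charges as drawn: it is a ring of five atoms running C5, S9, O4, C6, C8, with C5, C6 and C8 drawn as stereocentres. The transition state is exo, with the formyl group as the reference group, and s-cis.

All barriers rest on electronic energies from B3LYP-D3(BJ)/def2-SVP; a barrier is counted from the separated molecules; nothing was optimised in a solvent model: the gas-phase geometries are kept, and the energy in such a model is computed on them as they are. This step's barrier stands at 8.6 kcal/mol in the gas phase and at 10.8 kcal/mol in a conductor-like polarizable continuum model of acetonitrile; the shift with the change of medium is +2.2 kcal/mol. Across the 492 steps counted in this class, eight of ten shifts lie from +1.2 kcal/mol to +3.6 kcal/mol, around a median of +2.5 kcal/mol; this step, itself counted, lies within that span. For a further step that belongs to this class, the barrier in the conductor-like model of acetonitrile is estimated as the one in the gas phase plus 2.5 kcal/mol, the margin being 1.3 kcal/mol, the farthest that the span runs from its median; the margin is on the shift alone, not on how true the continuum model is; at 1.3 kcal/mol the margin is over half of the median's 2.5 kcal/mol: the rule says which way the barrier shifts rather than how far. This step's barrier by the rule is 8.6 kcal/mol plus 2.5 kcal/mol, which is 11.1 kcal/mol, and the calculation in the conductor-like model of acetonitrile has 10.8 kcal/mol; the two lie 0.3 kcal/mol apart, inside the margin; had nothing been added, 2.2 kcal/mol would lie between the two. The def2-SVP basis is too small for the bonds of oxidised sulfur. This step's gas-phase barrier is better taken from ωB97M-V/def2-TZVP, which on the same geometries gives 20.5 kcal/mol.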